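`C[Si](C)(C)[C@@H:1]1[C:6](C)=[CH:9][CH2:7]1`

Notes on one saddle point, for later use. C7-C1 has to break. C7-C9 rises to a double bond, C6-C1 rises to a double bond, and C9-C6 drops to a single bond. The reactant has a four-membered ring, and the product has none. C1 carries the trimethylsilyl group and C6 carries the methyl group, and the four ring carbons end up as the open chain C1, C6, C9, C7.

The step as drawn: `C[Si](C)(C)[C@@H:1]1[C:6](C)=[CH:9][CH2:7]1>>C[Si](C)(C)/[CH:1]=[C:6](/C)[CH:9]=[CH2:7]`

As drawn, from left to right, this step is an electrocyclic ring opening of a cyclobutene.

How high is the barrier to this? And high above what, in which kind of energy, at which level, in which medium? Does the number move when the starting point of the count moves? Does it move when the level changes on the same geometries, or when a continuum solvent is switched on?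

The convention for these notes comes next: unless something else is named, barriers are counted from the reactant at its lowest located minimum and given in electronic energy, in the gas phase, at ωB97M-V/def2-TZVP//B3LYP-D3(BJ)/def2-SVP. For the reference number, the calculation gives a barrier that comes to 35.6 kcal/mol in electronic energy above the reactant at its lowest located minimum at ωB97M-V/def2-TZVP//B3LYP-D3(BJ)/def2-SVP in the gas phase.

Where does the count start? One molecule goes in, so there are no separated partners here. The two candidates for the zero are the reactant at its lowest located minimum and the minimum at the reactant end of the path. Starting at that path-end minimum, the step has a barrier that comes to 35.6 kcal/mol in electronic energy above the minimum at the reactant end of the path at ωB97M-V/def2-TZVP//B3LYP-D3(BJ)/def2-SVP in the gas phase.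

Now the level, with the geometries kept. Side by side, on the geometries optimised at B3LYP-D3(BJ)/def2-SVP, the saddle point's and those of the minima on both sides, the barrier in electronic energy above the reactant at its lowest located minimum in the gas phase comes to 33.5 kcal/mol at B3LYP-D3(BJ)/def2-SVP, 35.7 kcal/mol at M06-2X/def2-TZVP, 37.6 kcal/mol at PBE0-D3(BJ)/def2-SVP, 37.9 kcal/mol at ωB97X-D/6-311+G(d,p) and 35.6 kcal/mol at ωB97M-V/def2-TZVP.

Each shift gets its own line, set against the geometry's own level. For the first of the three, in electronic energy in the gas phase, the change from B3LYP-D3(BJ)/def2-SVP to M06-2X/def2-TZVP//B3LYP-D3(BJ)/def2-SVP raises the barrier, counted from the reactant at its lowest located minimum, by 2.2 kcal/mol. Next, in electronic energy in the gas phase, the change from B3LYP-D3(BJ)/def2-SVP to PBE0-D3(BJ)/def2-SVP//B3LYP-D3(BJ)/def2-SVP raises the barrier, counted from the reactant at its lowest located minimum, by 4.1 kcal/mol. And then, in electronic energy in the gas phase, the change from B3LYP-D3(BJ)/def2-SVP to ωB97X-D/6-311+G(d,p)//B3LYP-D3(BJ)/def2-SVP raises the barrier, counted from the reactant at its lowest located minimum, by 4.4 kcal/mol.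

The continuum media come last, with two models for each of the two solvents. For acetonitrile, the barrier, counted from the reactant at its lowest located minimum, moves by 0.1 kcal/mol on the way from the gas phase into a conductor-like polarizable continuum model of acetonitrile, at B3LYP-D3(BJ)/def2-SVP, in electronic energy: the two values count as about the same. With its second model, the barrier, counted from the reactant at its lowest located minimum, moves by 0.5 kcal/mol on the way from the gas phase into the SMD (solvation model based on density) continuum model of acetonitrile, at B3LYP-D3(BJ)/def2-SVP, in electronic energy: the two values count as about the same. For toluene, the barrier, counted from the reactant at its lowest located minimum, moves by 0.1 kcal/mol on the way from the gas phase into a conductor-like polarizable continuum model of toluene, at B3LYP-D3(BJ)/def2-SVP, in electronic energy: the two values count as about the same. With its second model, the barrier, counted from the reactant at its lowest located minimum, moves by 0.4 kcal/mol on the way from the gas phase into the SMD (solvation model based on density) continuum model of toluene, at B3LYP-D3(BJ)/def2-SVP, in electronic energy: the two values count as about the same.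

Where does the step lead? The step has a reaction energy that comes to -5.3 kcal/mol in electronic energy between the minima at the two ends of the path at B3LYP-D3(BJ)/def2-SVP in the gas phase. It also has a reaction energy that comes to -3.7 kcal/mol in electronic energy between the minima at the two ends of the path at ωB97M-V/def2-TZVP//B3LYP-D3(BJ)/def2-SVP in the gas phase.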